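What happens when these two molecules meet, `Brc1ccc(/[CH:1]=[S+:7]/[O-:4])cc1.CS[CH:5]=[CH2:6]>>CS[C@H:5]1[O:4][S:7][C@@H:1](c2ccc(Br)cc2)[CH2:6]1`, how high is the barrier, and what does the transition state look like?

The forecaster reasoned that the sulfine acted as the dipole, with C1 and O4 at its two ends and the positively charged S7 between them. That is a good place to begin, so let us fix the names. The step drawn here, read from left to right, is a 1,3-dipolar cycloaddition of a sulfine (a thiocarbonyl oxide) to an alkene. To keep the two molecules apart, partner A is `[O-:4]/[S+:7]=[CH:1]/c1ccc(Br)cc1`, which bears C1, O4 and S7, and partner B is `[CH2:6]=[CH:5]SC`, which bears C5 and C6.

Take the drawing slowly, since it tells you a great deal. C1 carries a hydrogen and the bromophenyl ring, and it is joined by a double bond to S7, which carries O4. On the other molecule, C5 bears the methylthio group and C6 is the methylene end. Two bonds form: C1-C6 and O4-C5. They close a five-membered ring made of C1, S7, O4, C5 and C6. In the drawn product, C6-C5 drops to a single bond, and so does C1-S7.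

Now follow the forecaster a little further. It reasoned that the methylthio group acted as a strong donor and made C6 the nucleophilic end of the alkene. It reasoned that C1 was the electrophilic end of the dipole, next to the cationic sulfur and conjugated with the bromophenyl ring. The main interaction should therefore run between C6 and C1, and that bond should be the one pushed forward at the transition state. It reasoned that C5 would carry a partial positive charge stabilised by the methylthio group, which would delay its bonding to O4. The forecaster guessed a length for each forming bond at the transition state, with O4-C5 appreciably longer than C1-C6. The forecaster reasoned from a reactive dipole and an electron-rich alkene to a figure for the barrier. The forecaster concluded that the transition state should lie early, since both bonds would still be long and the reactants only slightly distorted.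

Now turn to the calculation, one quantity at a time, and begin with the geometry. The optimised saddle point has a C1-C6 distance of 2.01 Å at the transition state. The forecast of 2.20 Å for C1-C6 came out 0.19 Å too long. For comparison, the path ends with a C1-C6 distance of 1.56 Å at the product end of the path.

The other side of the ring deserves the same look. Here the structure shows an O4-C5 distance of 2.50 Å at the transition state. The forecast of 2.55 Å for O4-C5 came out 0.05 Å too long, which counts as a hit. The path closes with an O4-C5 distance of 1.41 Å at the product end of the path.

Distances alone leave open how far each bond has come, so we need one more measure. Charges are IAO charges and bond orders are Wiberg bond orders in the IAO basis, at B3LYP-D3(BJ)/def2-SVP. In the forming ring, the computed structure sets C1-C6 with a bond order of 0.52 at the transition state beside O4-C5 with a bond order of 0.21. C1-C6 stands at 51% of its change in bond order, and O4-C5 stands at 20% of its change in bond order. On average the two forming bonds stand at 36% of their change in bond order. The blind forecast that the transition state would be early holds: this is an early transition state. At the transition state, O4-C5 is less advanced than C1-C6, and the path runs in one stage. Among the bonds already present in the reactants, the same structure has C1-S7 with a bond order of 1.18 at the transition state, C6-C5 with a bond order of 1.42 and O4-S7 with a bond order of 1.14.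

What about electrons passing between the molecules? Here partner B has given up 0.23 e of charge at the transition state, and partner A has taken up 0.23 e of charge at the transition state. The orbitals of the two partners belong beside this: the calculation places the HOMO of partner B at -5.8 eV at B3LYP-D3(BJ)/def2-SVP and the LUMO of partner A at -2.8 eV at B3LYP-D3(BJ)/def2-SVP. The gap from the HOMO of partner A to the LUMO of partner B at B3LYP-D3(BJ)/def2-SVP, 6.4 eV, is larger than the gap from the HOMO of partner B to the LUMO of partner A at B3LYP-D3(BJ)/def2-SVP, 3.0 eV.

That leaves the energies, which I have kept for the end of the answer. Unless something else is named, an energy here is an electronic energy at ωB97M-V/def2-TZVP on geometries from B3LYP-D3(BJ)/def2-SVP in the gas phase, and a barrier is counted from the separated molecules. Begin with the cost of reshaping the molecules: the electronic distortion energy of partner A at B3LYP-D3(BJ)/def2-SVP in the gas phase, 16.1 kcal/mol, is larger than that of partner B, 9.9 kcal/mol. Against that cost stands an electronic interaction energy of -27.0 kcal/mol between the two distorted partners at the transition state at B3LYP-D3(BJ)/def2-SVP in the gas phase. The step as a whole comes with a reaction energy in electronic energy between the separate, relaxed molecules of the two sides at ωB97M-V/def2-TZVP//B3LYP-D3(BJ)/def2-SVP in the gas phase that comes to -37.5 kcal/mol.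

Finally, we reach the height you asked about, and the calculation arrives at an 8.9 kcal/mol barrier in electronic energy above the separated molecules at ωB97M-V/def2-TZVP//B3LYP-D3(BJ)/def2-SVP in the gas phase. The blind forecast of 16.0 kcal/mol for the barrier in electronic energy above the separated molecules at ωB97M-V/def2-TZVP//B3LYP-D3(BJ)/def2-SVP in the gas phase came out 7.1 kcal/mol too high.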